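What could the forecaster see? It saw the drawn structures and the bonds that change, and it saw no number of the calculation. The step as drawn is `CC(=O)OCc1ccc(/[N:9]=[C:4](\C)[N:3]=[N+:7]=[N-:8])cc1>>CC(=O)OCc1ccc(-[n:9]2[c:4](C)[n:3][n:7][n:8]2)cc1`.

The step drawn here, read from left to right, is an azide-tetrazole ring closure.

What do the drawings themselves say? On the left, N9 carries the aryl ring and stands double-bonded to C4. C4 carries a methyl group and is joined to N3, and the azide chain runs from N3 through N7 to N8. The aryl ring bears an ester group on a benzylic carbon at its far side. On the right stands a five-membered ring of four nitrogens and one carbon. The new bond is N9-N8, and no bond is drawn as breaking.

How high should the barrier be? The forecaster pictured the lone pair on N9 attacking N8. It reasoned that the methyl group on C4 would help this attack slightly. It thought that conjugation with the aryl ring would lower the nucleophilicity of N9 a little. It argued that losing this conjugation on closure would keep the barrier from being very small. The forecaster guessed its figure from closures of this kind.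

What should the saddle point look like? The forecaster reasoned that the forming bond would still be long there, with the azide only partly bent. The forecaster guessed a length for N9-N8 from that picture. It thought that the reorganization of the pi electrons would be partly advanced at that point. The forecaster concluded that the transition state would be central.

Is there a saddle point for this closure? The structure found has a single imaginary frequency of 262i cm-1.

Which length does the new bond have? The product ring has N9-N8 at 1.36 Å at the product end of the path. The calculation places N9-N8 at 2.16 Å at the transition state. The forecast of 2.05 Å for N9-N8 was 0.11 Å too short, which counts as a hit.

How far have the bonds come on the way to the ring? Bond orders are Wiberg bond orders in the IAO basis and charges are IAO charges, at B3LYP-D3(BJ)/def2-SVP. For N9 the path shows a charge of -0.32 e on N9 at the reactant end of the path and a charge of -0.24 e on N9 at the transition state. N8 has a charge of -0.12 e on N8 at the reactant end of the path and a charge of -0.07 e on N8 at the transition state. The new bond itself stands with a bond order of 0.33 for N9-N8. The neighbouring bonds of the chain show a bond order of 1.15 for C4-N3, a bond order of 1.68 for N9-C4 and a bond order of 2.21 for N7-N8. N9-N8 has made 25% of its change in bond order. Along the path the bonds change in one stage. The blind forecast that the transition state would be central does not hold: the saddle point is early.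

Where does the path end, and how high is the pass on the way there? Unless something else is named, an energy here is an electronic energy at ωB97M-V/def2-TZVP on geometries from B3LYP-D3(BJ)/def2-SVP in the gas phase, and a barrier is counted from the minimum at the reactant end of the path. The closure comes with a -18.0 kcal/mol reaction energy in electronic energy between the minima at the two ends of the path at ωB97M-V/def2-TZVP//B3LYP-D3(BJ)/def2-SVP in the gas phase. Computed, the step has a 14.9 kcal/mol barrier in electronic energy above the minimum at the reactant end of the path at ωB97M-V/def2-TZVP//B3LYP-D3(BJ)/def2-SVP in the gas phase. The blind forecast of 14.0 kcal/mol for the barrier in electronic energy above the minimum at the reactant end of the path at ωB97M-V/def2-TZVP//B3LYP-D3(BJ)/def2-SVP in the gas phase was 0.9 kcal/mol too low, which counts as a hit.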